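`CO[C:4]([O:1][CH2:6][C:3](c1ccccc1)=[CH2:7])=[S:2]>>CO[C:4](=[O:1])[S:2][CH2:7][C:3](c1ccccc1)=[CH2:6]`

`CO[C:4]([O:1][CH2:6][C:3](C(C)(C)C)=[CH2:7])=[S:2]>>CO[C:4](=[O:1])[S:2][CH2:7][C:3](C(C)(C)C)=[CH2:6]`

The pair shown is made of two reactions of a single class: from left to right as drawn, a [3,3] rearrangement of an O-allylic thiono compound to the S-allylic thiolo compound, drawn as one step each time.

Both reactions reorganise the same six labelled atoms: O1, S2, C3, C4, C6 and C7. On the left-hand side of the phenyl member and of the tert-butyl member stands the O-allylic thiono compound. There C4 carries a methoxy group, is doubly bonded to S2 and singly bonded to O1, and O1 is joined to the methylene carbon C6, which is attached to C3. C3 is doubly bonded to the terminal methylene carbon C7. On the right-hand side stands the S-allylic thiolo compound, in which S2 links C4 to C7. The new bond on the right-hand side is S2-C7, and O1-C6 is lost. S2-C4 drops to a single bond and C4-O1 rises to a double bond. C3-C7 drops to a single bond and C6-C3 rises to a double bond. The one group that is changed is the substituent on C3, phenyl in the phenyl member and tert-butyl in the tert-butyl member. On each side it stands directly on C3, an atom whose bonds change, and next to C6 and C7.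

Reactants and products keep their gas-phase structures, and the solvent model is applied to these in a single-point calculation; one definition serves both members: right-hand side less left-hand side, taken between the reactant and the product, each at its lowest located minimum; lower means more negative or less positive, and a lower member is named only where the two differ by more than 1.0 kcal/mol; the level B3LYP-D3(BJ)/def2-SVP and electronic energy are common to the four reaction energies.

The reaction energies in the gas phase are -15.0 kcal/mol (the phenyl member) and -13.7 kcal/mol (the tert-butyl member): the phenyl member is lower in reaction energy by 1.3 kcal/mol.

In a conductor-like polarizable continuum model of acetonitrile, -14.4 kcal/mol is computed as the reaction energy of the phenyl member, -13.8 kcal/mol as that of the tert-butyl member: too close to call, the difference being 0.6 kcal/mol.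

Run the tert-butyl member's reaction forwards and the phenyl member's backwards, on paper: the energy of that exchange is the tert-butyl member's reaction energy less the phenyl member's.

Between the gas phase and the conductor-like model of acetonitrile the shifts in reaction energy are +0.6 kcal/mol for the phenyl member, -0.1 kcal/mol for the tert-butyl member: the difference goes from +1.3 kcal/mol to +0.6 kcal/mol, a change of 0.7 kcal/mol.

Within the class (143 counted pairs from 121 reactions), signs aside, the median is 0.4 kcal/mol for a reaction energy's shift and 0.3 kcal/mol for a difference's change, and 0.6 kcal/mol bounds the change in eight pairs out of ten; a lower member can be named in the gas phase in 64 pairs: in the conductor-like model of acetonitrile the same member is lower in 52, the other in none, and the call is too close in 12; that count includes this pair.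

In the case of one more pair from this class, the difference in the conductor-like model of acetonitrile can be put equal to the one in the gas phase, a rule that is off by 0.6 kcal/mol or less eight times out of ten; of the 64 ranked pairs the ranking survives in 52; single reaction energies are shifted more, but less than twice as much: 0.4 kcal/mol against 0.3 kcal/mol in the median; agreement between the two settings is counted; the accuracy of the continuum model is a separate matter.

The rule, applied to this pair, misses by 0.7 kcal/mol, outside the 0.6 kcal/mol allowed; and a ranking is possible in the gas phase (the phenyl member lower) but not in the conductor-like model of acetonitrile.

How often such an estimate holds was counted on some computed cases of the class; for further cases it may hold less often.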